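Two ketenes meet one aldehyde, `COC(=O)OC[CH:2]=[O:1]`, whose reacting atoms are the carbonyl carbon C2 and the carbonyl oxygen O1. The ketene `C[CH:3]=[C:6]=O` has a methyl group on its terminal carbon C3. The ketene `O=[C:6]=[CH:3]F` has a fluorine in that same place. Each C3 also bears one hydrogen and is joined to the central carbon C6. The varied group thus sits directly on an atom that gains a bond. C3-C2 forms and C6-O1 forms, while C3-C6 and C2-O1 each drop to a single bond. The product in each case holds a four-membered ring.

What should this one change do to the barrier? The forecaster reasoned that a fluorine on C3 would pull electron density towards itself. It expected C6 to become a better electrophile towards O1. It also expected the negative charge building on C3 to be eased. The forecaster thought that a methyl group on C3 would do the opposite. The forecaster expected the fluoro member to have the lower barrier, and it expected the gap between the two to be more than marginal.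

Unless something else is named, an energy here is an electronic energy at ωB97M-V/def2-TZVP on geometries from B3LYP-D3(BJ)/def2-SVP in the gas phase, and a barrier is counted from the separated molecules. The blind forecast that the fluoro member would have the lower barrier holds: the barrier in electronic energy above the separated molecules at ωB97M-V/def2-TZVP//B3LYP-D3(BJ)/def2-SVP in the gas phase for the fluoro member, 12.1 kcal/mol, is lower than that for the methyl member, 21.5 kcal/mol. On the size of the gap, the blind forecast of 3.0 kcal/mol for the gap by which the fluoro member would lie below the other, both barriers taken in electronic energy above the separated molecules at ωB97M-V/def2-TZVP//B3LYP-D3(BJ)/def2-SVP in the gas phase, came out 6.4 kcal/mol too small. The barrier in electronic energy above the separated molecules at ωB97M-V/def2-TZVP//B3LYP-D3(BJ)/def2-SVP in the gas phase of the methyl member lies 9.4 kcal/mol above that of the fluoro member.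

What does each transition state look like? The varied group stands on C3. The bond to ask about next is C3-C2. In the computed structures, C3-C2 at the transition state of the methyl member, 2.23 Å, is shorter than that bond at the transition state of the fluoro member, 2.37 Å.

The other new bond is C6-O1, and with it comes the question of how far each bond has come. The bond orders are of Wiberg's kind, in the IAO basis, at B3LYP-D3(BJ)/def2-SVP. The two members are about the same in the C6-O1 distance and the mean share of their change in bond order that the two forming bonds have made, all at the transition state.

How evenly do the two forming bonds share the work? The synchronicity at the transition state of the fluoro member, 0.84, is smaller than that at the transition state of the methyl member, 0.99. C6-O1 and C3-C2 are about equally far along at the transition state of the methyl member.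

Where on the path do the two saddle points stand? The transition state is early in both members.

Where does the step end? The reaction energy in electronic energy between the separate, relaxed molecules of the two sides at ωB97M-V/def2-TZVP//B3LYP-D3(BJ)/def2-SVP in the gas phase for the fluoro member, -46.0 kcal/mol, is lower than that for the methyl member, -36.1 kcal/mol.

Does the C3-C2 distance at the transition state go along with the barrier in this pair?

In this pair the lower barrier in electronic energy above the separated molecules at ωB97M-V/def2-TZVP//B3LYP-D3(BJ)/def2-SVP in the gas phase goes with the longer C3-C2 distance at the transition state.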